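I start with the rings. A benzene ring bearing a fluorine and a methyl group hangs by a single bond on the benzo ring of a quinazoline. That benzo ring also carries a chlorine. On the pyrimidine ring of the quinazoline sits a piperazine, and its far nitrogen carries a nitrofuran amide. Here is the molecule: `O=C(c1ccc(o1)[N+]([O-])=O)N1CCN(CC1)c1c2c(ncn1)[cH:2][c:10](-[c:6]1[cH:8]c(C)cc[c:4]1[F:5])[c:7]([Cl:3])c2`

The moving part is the bond C6-C10. I keep my eye on that bond. The step is a rotation around the bond linking two aromatic rings, through the flat form. I label the corners. Next to the axis, C8 bears a hydrogen, C4 bears a fluorine, C2 bears a hydrogen and C7 bears a chlorine. Energies and coordinates were produced by OrbMol v2 (a neural network potential).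

The forecaster took this for the easier of the available flat passages, with the halogens on opposite sides and no halogen meeting a halogen. It judged Cl3 against H8 the main cost, the large chlorine on its long bond pointing straight at that hydrogen. F5 against H2 it counted as a mild cost, perhaps softened by a weak electrostatic pull toward the slightly acidic H2. It thought the central bond would shorten in the flat form and the rings would splay outward in plane, which kept its barrier moderate. It set aside the piperazine, the nitrofuran amide and the ring methyl as remote. For the start it pictured well twisted rings, with the chlorine setting the angle.

Now I turn to the calculation. The potential was built to copy ωB97M-V/def2-TZVPD. I follow the path first. At the transition state C4 faces C2 and C8 faces C7. At the transition state the twist about C6-C10 comes to 2°; it is about 60° in the form it leaves and about 65° in the form it reaches. The torsion angle C4-C6-C10-C7 is 178° in the transition state. The forecast of 60° for the twist at the start met the computed value. Next I check the geometry at the hinge. C6-C10 passes from 1.49 Å in the form it leaves to 1.51 Å at the saddle point and to 1.49 Å in the form it reaches. The angle C6-C10-C2 moves from 120° in the form it leaves to 119° in the transition structure and to 120° in the form it reaches. Then I read the contacts. Where C4 passes C2, F5···H2 closes to 1.92 Å in the transition structure. On the edge where C8 faces C7, the closest contact at the transition state is H8···Cl3 at 2.23 Å. The energy comes last. Barriers start from the starting form, in gas-phase electronic energy. The calculation yields a barrier of 11.6 kcal/mol. The barrier belongs to a single starting conformer. On the barrier the forecaster offered 6.5 kcal/mol, which is 5.1 kcal/mol too low. The end lies at 0.2 kcal/mol against the start, which counts as level. Only this passage was computed, not the one that brings C4 past C7.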